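`C[C:9](C)(c1ccccc1Cl)[C:8](=[O:7])[N-:1][Br:6]`

The quaternary carbon C9 carries two methyl groups, a benzene ring with a chlorine atom on the ring carbon next to the point of attachment, and the carbonyl carbon C8. C8 is double-bonded to O7 and single-bonded to N1. N1 bears the formal negative charge and the bromine atom Br6. The step as drawn is `C[C:9](C)(c1ccccc1Cl)[C:8](=[O:7])[N-:1][Br:6]>>C[C:9](C)(c1ccccc1Cl)[N:1]=[C:8]=[O:7].[Br-:6]`. As drawn, from left to right, this step is a Hofmann rearrangement of an N-haloamide anion to an isocyanate and a halide ion.

Reading the two sides against each other, the C9-C8 bond breaks, the N1-Br6 bond breaks, and a new C9-N1 bond forms. C9 thus changes its partner from C8 to N1, and it keeps its methyl groups and its ring. C8-N1 rises to a double bond, so that N1 stands between C9 and C8, with O7 still on C8. Br6 leaves as a free anion, and the formal negative charge passes from N1 to Br6. Two bonds break and one forms in the same step. The order of these changes and their energies lie beyond the drawing and come from the calculation.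

Energies here follow one convention: unless the sentence names something else, read every energy as electronic energy at B3LYP-D3(BJ)/ma-def2-SVP (with p functions on hydrogen) in a conductor-like polarizable continuum model of water and every barrier as measured from the minimum at the reactant end of the path; the geometries were optimised in that medium too. For the changing bonds, the bond orders are of Wiberg's kind, in the IAO basis. The atoms to look at are C9, N1 and Br6. 24% into the stretch of the path in which the bonds change, the electronic energy at B3LYP-D3(BJ)/ma-def2-SVP (with p functions on hydrogen) in a conductor-like polarizable continuum model of water stands at 12.7 kcal/mol above the minimum at the reactant end of the path; C9-N1 is 2.32 Å long (bond order 0.10), C9-C8 is 1.74 Å long (0.66), N1-Br6 is 2.38 Å long (0.59).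

Where does the transition state lie? 34% of the stretch of the path in which the bonds change lies before the transition state. How high is the climb to that point? The calculation gives a barrier that comes to 14.9 kcal/mol in electronic energy above the minimum at the reactant end of the path at B3LYP-D3(BJ)/ma-def2-SVP (with p functions on hydrogen) in a conductor-like polarizable continuum model of water. Beside it stands a barrier that comes to 21.2 kcal/mol in electronic energy above the minimum at the reactant end of the path at ωB97M-V/def2-TZVP//B3LYP-D3(BJ)/ma-def2-SVP (with p functions on hydrogen) in a conductor-like polarizable continuum model of water. How far have the bond changes come at that saddle point? Judged by how far the bond changes have come at the transition state, 42% on average (under 40% early, over 60% late), the transition state is central; the per cent of the stretch says where it lies on the way, which is another measure.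

Do C9-N1 and N1-Br6 change together or one after the other? Along the path C9-N1 lags behind N1-Br6. And how do C9-C8 and C9-N1 compare? Along the path C9-C8 changes before C9-N1. At which point of the stretch does each of the three bonds reach the middle of its change? N1-Br6 reaches half of its change at 30% of the stretch of the path in which the bonds change, C9-C8 reaches half of its change at 36% of that stretch, and C9-N1 reaches half of its change at 64% of that stretch. Along the path the bonds change in one stage.

The bond to look at next is the new one, C9-N1, along with the two that break. 100% into the stretch of the path in which the bonds change, the electronic energy at B3LYP-D3(BJ)/ma-def2-SVP (with p functions on hydrogen) in a conductor-like polarizable continuum model of water stands at 27.9 kcal/mol below the minimum at the reactant end of the path; C9-N1 is 1.54 Å long (bond order 0.84), C9-C8 is 2.21 Å long (0.05), N1-Br6 is 3.23 Å long (0.01). The point at 100% of that stretch is not the path's end: its energy stands 15.9 kcal/mol above the minimum at the product end of the path. The step as a whole has a reaction energy that comes to -43.8 kcal/mol in electronic energy between the minima at the two ends of the path at B3LYP-D3(BJ)/ma-def2-SVP (with p functions on hydrogen) in a conductor-like polarizable continuum model of water.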